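`[CuH:3]<-1<-2(<-[CH2:4]=[CH:2]2C(C)(O[C@H]2COc3c(OC2(C)C)c(c(C)c(C(=O)OC)c3)OC)C)<-[P](c2ccccc2[P]1(C)C)(C)C`

A: Sitting on Cu3 I find phosphorus atoms, each with its methyl groups, then H3, and then the alkene C2-C4. Here is the step as drawn. `[CuH:3]<-1<-2(<-[CH2:4]=[CH:2]2C(C)(O[C@H]2COc3c(OC2(C)C)c(c(C)c(C(=O)OC)c3)OC)C)<-[P](c2ccccc2[P]1(C)C)(C)C>>[Cu:3]<-1(<-[P](C)(C)c2ccccc2[P]1(C)C)[CH2:4][CH2:2]C(C)(O[C@@H]1C(C)(C)Oc2c(cc(C(OC)=O)c(C)c2OC)OC1)C`

B: Arrows mark ligand atoms that lend electrons to the metal, and neighbouring carbons with arrows are held side-on as one unit. In the starting complex Cu3 bears bis(dimethylphosphino)benzene. Both phosphorus atoms belong to one ring with Cu3, and that ring shares its carbons with a benzene ring.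

A: On the alkene, C4 is the end carbon with its pair of hydrogens, and C2 is the inner carbon. The chain on C2 starts at a carbon with methyl groups and ends, through an ether oxygen, in an oxygen-containing ring fused to a benzene ring that holds a methyl ester and a methoxy group.

B: What happens here is the shift of a hydride from copper to the inner carbon of a bound alkene. In the drawing C2-H3 forms, and Cu3-H3 and Cu3-C2 break. The origin of the energies and geometries is a neural network potential, OrbMol v2; the potential was trained to reproduce ωB97M-V/def2-TZVPD, and a small network, taught at that level on copper hydride insertions that leave copper on the inner carbon and on like steps at other metals, but on none that leave copper on the end carbon, corrected both geometries and energies.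

A: Which way round does the addition go across C2-C4, and who settled that?

B: The drawing fixed the direction of addition, the calculation did not choose it, and the direction that puts Cu3 on C2 is not covered here.

A: Did the ester or any other part of the substrate get a trial?

B: No other reactive group of the molecule was examined.

A: Which spin state did the complex carry along the path?

B: The complex was taken as a singlet at all three points.

A: And the steps around this one in the cycle?

B: The remaining steps of the cycle were not computed.

A: What happens at copper on the way to the saddle point?

B: Before the step Cu3-H3 is 1.56 Å, at the transition state 1.59 Å. Before the step Cu3-C2 is 2.12 Å, at the saddle point 2.08 Å.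

A: And among the carbons and H3?

B: At the saddle point C2-H3 is 1.67 Å. C2-C4 goes from 1.37 Å before the step to 1.43 Å at the saddle.

A: After the step C4 is bonded to Cu3, and the phosphorus atoms remain on it. What are the lengths there?

B: No bond lengths are given for the end, as too few were checked.

A: What do the energies look like along the path?

B: The measure is gas-phase electronic energy, from the starting minimum. The step meets an activation barrier of 5.7 kcal/mol.

A: The path was followed from one starting conformer.

B: The end lies 14.6 kcal/mol below the start. That leaves 20.3 kcal/mol for the reverse step.

A: Zero-point energy is left out of the electronic energies, while a hydrogen moves in this step.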